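The ring in which the bonds change, in `Cl[C:2]1=[CH:5]C[CH:3]=[CH:1]1.C/[N:6]=[CH:4]/C1CCC1>>C[N:6]1[C@H:5]2C[C@H:3]([CH:1]=[C:2]2Cl)[C@@H:4]1C1CCC1`, holds six atoms at the saddle point: C5, C2, C1, C3, C4 and N6. Four of them are carbons of `Cl[C:2]1=[CH:5]C[CH:3]=[CH:1]1`, a five-membered ring with chlorine on C2. The other two are the ends of the double bond in `C/[N:6]=[CH:4]/C1CCC1`, where N6 carries a methyl group and C4 a cyclobutyl group.

Which bonds change across this ring? Reading the two sides of the drawing, two bonds form: C3-C4 and C5-N6. C1-C2 rises to a double bond, while C3-C1, C2-C5 and C4-N6 each drops to a single bond. The chlorine stays on C2. The methylene carbon of `ClC1=CCC=C1` is the one-atom bridge of `CN1[C@H]2C[C@H](C=C2Cl)[C@@H]1C1CCC1`. As drawn, from left to right, this step is a hetero-Diels-Alder reaction of a diene with a heterodienophile. The saddle point is endo, with the cyclobutyl group as the reference group.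

At which level was this saddle point found? The saddle point and the minima on both sides were optimised at B3LYP-D3(BJ)/def2-SVP, and every other level here is a single point on those geometries. Energies are given in electronic energy at B3LYP-D3(BJ)/def2-SVP in the gas phase and a barrier is counted from the separated molecules, unless something else is named. Two matters are open: what does each other level do to the barrier, and what barrier and reaction energy does it give?

What does M06-2X/6-311+G(d,p) do to the barrier of this saddle point? With B3LYP-D3(BJ)/def2-SVP as the reference, M06-2X/6-311+G(d,p)//B3LYP-D3(BJ)/def2-SVP gives a barrier, counted from the separated molecules, that is 2.4 kcal/mol higher, in electronic energy in the gas phase.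

And ωB97M-V/def2-TZVP, on the same geometries? With B3LYP-D3(BJ)/def2-SVP as the reference, ωB97M-V/def2-TZVP//B3LYP-D3(BJ)/def2-SVP gives a barrier, counted from the separated molecules, that is 4.4 kcal/mol higher, in electronic energy in the gas phase.

What of ωB97X-D/def2-SVP? With B3LYP-D3(BJ)/def2-SVP as the reference, ωB97X-D/def2-SVP//B3LYP-D3(BJ)/def2-SVP gives a barrier, counted from the separated molecules, that is 3.0 kcal/mol higher, in electronic energy in the gas phase.

How high, then, is the barrier at each level? The reference value in the calculation is a barrier of 21.7 kcal/mol above the separated molecules, in electronic energy at B3LYP-D3(BJ)/def2-SVP in the gas phase. Next comes a barrier of 24.1 kcal/mol above the separated molecules, in electronic energy at M06-2X/6-311+G(d,p)//B3LYP-D3(BJ)/def2-SVP in the gas phase. The same saddle point carries a barrier of 26.1 kcal/mol above the separated molecules, in electronic energy at ωB97M-V/def2-TZVP//B3LYP-D3(BJ)/def2-SVP in the gas phase. The remaining single point gives a barrier of 24.7 kcal/mol above the separated molecules, in electronic energy at ωB97X-D/def2-SVP//B3LYP-D3(BJ)/def2-SVP in the gas phase.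

What lies between the two ends of the step, the separate reactants and `CN1[C@H]2C[C@H](C=C2Cl)[C@@H]1C1CCC1`? The computed reference here is a reaction energy that comes to -15.1 kcal/mol between the separate, relaxed molecules of the two sides, in electronic energy at B3LYP-D3(BJ)/def2-SVP in the gas phase. Next comes a reaction energy that comes to -16.8 kcal/mol between the separate, relaxed molecules of the two sides, in electronic energy at M06-2X/6-311+G(d,p)//B3LYP-D3(BJ)/def2-SVP in the gas phase. The same minima carry a reaction energy that comes to -17.0 kcal/mol between the separate, relaxed molecules of the two sides, in electronic energy at ωB97M-V/def2-TZVP//B3LYP-D3(BJ)/def2-SVP in the gas phase. The remaining single points give a reaction energy that comes to -22.1 kcal/mol between the separate, relaxed molecules of the two sides, in electronic energy at ωB97X-D/def2-SVP//B3LYP-D3(BJ)/def2-SVP in the gas phase.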